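`CC(=O)[C:2]1=[CH:4][C@H:9](C)[C:3](=O)[O:6][CH2:1]1`

What has to be made and broken at C9-C3, C1-O6 and the bonds around them when you read `CC(=O)[C:2]1=[CH:4][C@H:9](C)[C:3](=O)[O:6][CH2:1]1>>CC(=O)[C:2](/[CH:4]=[CH:9]\C)=[CH2:1].O=[C:3]=[O:6]`? The step drawn here, read from left to right, is a retro-hetero-Diels-Alder loss of carbon dioxide from a 3,6-dihydro-2-pyranone to a diene.

Start with the reactant, `CC(=O)[C:2]1=[CH:4][C@H:9](C)[C:3](=O)[O:6][CH2:1]1`, and walk round its ring with me. You count six ring atoms: C2, C4, C9, C3, O6 and C1. C2 and C4 share the ring's carbon-carbon double bond. C2 carries the acetyl group, and none of the bonds of that group changes. C4 bears one hydrogen. C9 bears a hydrogen and a methyl group, and it is the one stereocentre of the molecule. C3 is the carbonyl carbon of the ring ester, and O6 is the ring oxygen that links C3 to C1, a methylene carbon.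

Which bonds go? Two of them: C9-C3 breaks, and C1-O6 breaks. Does any new bond join atoms that were apart? None does; every other change is a change of order between neighbours.

Where do C3 and O6 end up? They leave as carbon dioxide, `O=[C:3]=[O:6]`: O6-C3 rises to a double bond, and C3 now bears two double bonds to oxygen. What remains of the ring is the open carbon chain C1, C2, C4, C9. In it, C2-C1 rises to a double bond, C9-C4 rises to a double bond, and C4-C2 drops to a single bond. That chain is the diene `[CH2:1]=[C:2](/[CH:4]=[CH:9]\C)C(C)=O`: C1 is now a terminal methylene, C2 keeps the acetyl group, and C9, now an alkene carbon, bears a hydrogen and the methyl group, drawn cis to C2 across C9-C4.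

The geometries come from B3LYP-D3(BJ)/def2-SVP; the barriers, electronic energies in the gas phase, count from the reactant at its lowest located minimum. Between B3LYP/def2-SVP and B3LYP-D3(BJ)/def2-SVP this step's barrier moves by -1.2 kcal/mol: from 47.0 kcal/mol to 45.8 kcal/mol. Of its class 476 steps are computed alike: for them that move has a median of -1.0 kcal/mol, and eight of ten lie between -1.7 kcal/mol and -0.1 kcal/mol: this step lies inside that span. The barrier at B3LYP/def2-SVP with the class's median added came within 0.9 kcal/mol of the barrier at B3LYP-D3(BJ)/def2-SVP in eight of ten or more of these steps: allow for as much on a next step of the class. Held against this step: the sum, 46.0 kcal/mol, lies 0.2 kcal/mol from the barrier at B3LYP-D3(BJ)/def2-SVP, 45.8 kcal/mol: inside the allowance.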